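`C[C:1](=O)[O:2][N-:7][C:8](=[O:4])[c:5]1ccccn1`

The nitrogen N7 carries the formal negative charge and has two neighbours. On one side stands O2, the oxygen of an acetoxy group whose carbonyl carbon is C1. On the other side stands C8, a carbonyl carbon with its oxygen O4. C8 is bonded to C5, the carbon of a pyridine ring that sits next to the ring nitrogen. The step as drawn is `C[C:1](=O)[O:2][N-:7][C:8](=[O:4])[c:5]1ccccn1>>C[C:1](=O)[O-:2].c1cc[c:5]([N:7]=[C:8]=[O:4])nc1`. As drawn, from left to right, this step is a Lossen rearrangement of an O-acyl hydroxamate anion to an isocyanate and a carboxylate ion. Three drawn bonds change: C5-N7 forms, C5-C8 breaks and N7-O2 breaks. The ring thus moves from C8 to N7, C8-N7 gains double-bond character, and O2 leaves with the acetyl group as a carboxylate ion.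

From these structures one would expect the anionic nitrogen to drive out the acetate. The forecaster reasoned that acetate should be a good leaving group, since the negative charge would end up spread over two oxygens. The forecaster reasoned that an aromatic carbon should migrate readily, because its pi system could bridge nitrogen and carbon. A ring somewhat poorer in electrons than phenyl should slow that migration a little. The ring nitrogen next to C5 might also interact weakly with the developing electrophilic centre. The forecaster assumed that bond breaking and bond forming would be synchronous, and that the charge would simply relocate from nitrogen onto the carboxylate. It concluded that the barrier should be lower than for a neutral analogue of the step. For the overall energy, the forecaster argued that acetate should hold negative charge far better than the nitrogen of the reactant. A strong cumulated double-bond system should form, and a weak nitrogen-oxygen single bond should give way to a carbon-nitrogen double bond. The forecaster concluded that the step should be downhill.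

For the energies that follow, barriers are counted from the reactant at its lowest located minimum; unless something else is named they are given in electronic energy, in a conductor-like polarizable continuum model of water, at ωB97M-V/def2-TZVP//B3LYP-D3(BJ)/ma-def2-SVP (with p functions on hydrogen); the geometries were optimised in that medium too. The calculation gives a barrier of 30.0 kcal/mol in electronic energy above the reactant at its lowest located minimum at ωB97M-V/def2-TZVP//B3LYP-D3(BJ)/ma-def2-SVP (with p functions on hydrogen) in a conductor-like polarizable continuum model of water. As for the height of this saddle point, the blind forecast of 20.0 kcal/mol for the barrier in electronic energy above the reactant at its lowest located minimum at ωB97M-V/def2-TZVP//B3LYP-D3(BJ)/ma-def2-SVP (with p functions on hydrogen) in a conductor-like polarizable continuum model of water lies 10.0 kcal/mol under the calculated value.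

The same saddle point can be quoted in other kinds of energy. With zero-point energy included, the step has a barrier of 27.1 kcal/mol in electronic energy with zero-point energy above the reactant at its lowest located minimum at ωB97M-V/def2-TZVP//B3LYP-D3(BJ)/ma-def2-SVP (with p functions on hydrogen) in a conductor-like polarizable continuum model of water. Enthalpy comes next, with a barrier of 27.7 kcal/mol in enthalpy above the reactant at its lowest located minimum at ωB97M-V/def2-TZVP//B3LYP-D3(BJ)/ma-def2-SVP (with p functions on hydrogen) in a conductor-like polarizable continuum model of water. The free energy of activation is the difference in Gibbs free energy between the saddle point and the reactant, the quantity that enters the rate constant of the step. The harmonic treatment of the vibrations yields a barrier of 25.6 kcal/mol in free energy (harmonic, 1 atm) above the reactant at its lowest located minimum at ωB97M-V/def2-TZVP//B3LYP-D3(BJ)/ma-def2-SVP (with p functions on hydrogen) in a conductor-like polarizable continuum model of water. Once the low modes are treated after Grimme, the step has a barrier of 26.2 kcal/mol in free energy (low modes after Grimme, 1 atm) above the reactant at its lowest located minimum at ωB97M-V/def2-TZVP//B3LYP-D3(BJ)/ma-def2-SVP (with p functions on hydrogen) in a conductor-like polarizable continuum model of water. The final choice here is the standard state, where the two treatments yield a barrier of 25.6 kcal/mol in free energy (harmonic, 1 M) above the reactant at its lowest located minimum at ωB97M-V/def2-TZVP//B3LYP-D3(BJ)/ma-def2-SVP (with p functions on hydrogen) in a conductor-like polarizable continuum model of water and a barrier of 26.2 kcal/mol in free energy (low modes after Grimme, 1 M) above the reactant at its lowest located minimum at ωB97M-V/def2-TZVP//B3LYP-D3(BJ)/ma-def2-SVP (with p functions on hydrogen) in a conductor-like polarizable continuum model of water.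

The path then leads to the products. The path shows a reaction energy in electronic energy between the minima at the two ends of the path at ωB97M-V/def2-TZVP//B3LYP-D3(BJ)/ma-def2-SVP (with p functions on hydrogen) in a conductor-like polarizable continuum model of water that comes to -34.1 kcal/mol. The geometry method has a reaction energy in electronic energy between the minima at the two ends of the path at B3LYP-D3(BJ)/ma-def2-SVP (with p functions on hydrogen) in a conductor-like polarizable continuum model of water that comes to -37.8 kcal/mol. The two sides show a reaction energy in electronic energy between the separate, relaxed molecules of the two sides at ωB97M-V/def2-TZVP//B3LYP-D3(BJ)/ma-def2-SVP (with p functions on hydrogen) in a conductor-like polarizable continuum model of water that comes to -29.7 kcal/mol. The blind forecast of -35.0 kcal/mol for the reaction energy in electronic energy between the separate, relaxed molecules of the two sides at ωB97M-V/def2-TZVP//B3LYP-D3(BJ)/ma-def2-SVP (with p functions on hydrogen) in a conductor-like polarizable continuum model of water lies 5.3 kcal/mol under the calculated value.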